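`C[Si:1](C)(C)[N:6](c1cc(F)cc(F)c1)[CH:5]=[O:2]`

Start with what is drawn. Si1 is a silicon atom with three methyl groups, and its fourth bond goes to N6. N6 is a nitrogen with three neighbours: Si1, the formyl carbon C5 and a phenyl ring. That ring carries two fluorine atoms, both meta to the ring carbon bound to N6. C5 holds one hydrogen and a double bond to O2. So the silyl group sits on one side of C5, through N6, and O2 stands on the other side of C5.

The reaction as drawn is `C[Si:1](C)(C)[N:6](c1cc(F)cc(F)c1)[CH:5]=[O:2]>>C[Si:1](C)(C)[O:2]/[CH:5]=[N:6]/c1cc(F)cc(F)c1`. The step drawn here, read from left to right, is a 1,3-shift of a silyl group from nitrogen to oxygen.

In the drawing on the right, Si1 stands on O2, and the double bond lies between C5 and N6. Read from the two drawings, Si1-O2 forms and Si1-N6 breaks. N6-C5 rises to a double bond, and C5-O2 drops to a single bond. C5 stays bonded to both N6 and O2 on both sides of the arrow, and it keeps its hydrogen. The phenyl ring stays on N6, and the three methyl groups stay on Si1.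

Three things are open: where the transition state stands on the path, how far Si1 stands from O2 and from N6 there, and how high the barrier is. For the energies that come, barriers are counted from the minimum at the reactant end of the path; unless something else is named they are given in electronic energy, in the gas phase, at B3LYP-D3(BJ)/def2-SVP. For the bonds, the charges are IAO charges and the bond orders are of Wiberg's kind, in the IAO basis.

Where does the transition state lie, and how far is Si1 from O2 and from N6 at that point? The transition state comes at 39% of the stretch of the path in which the bonds change. Si1 is the atom to watch there, with its contacts to O2 and N6: 39% into the stretch of the path in which the bonds change, the electronic energy at B3LYP-D3(BJ)/def2-SVP in the gas phase stands at 19.8 kcal/mol above the minimum at the reactant end of the path; Si1-O2 is 2.05 Å long (bond order 0.37), Si1-N6 is 2.09 Å long (0.43). Judged by how far the bond changes have come, the transition state is central. Along the path the bonds change in one stage.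

How high is the barrier? The climb comes out as a 19.8 kcal/mol barrier in electronic energy above the minimum at the reactant end of the path at B3LYP-D3(BJ)/def2-SVP in the gas phase. Beside it, the calculation gives an 18.2 kcal/mol barrier in electronic energy above the minimum at the reactant end of the path at ωB97M-V/def2-TZVP//B3LYP-D3(BJ)/def2-SVP in the gas phase.

What do Si1-O2 and Si1-N6 look like beyond the transition state? 98% into the stretch of the path in which the bonds change, the electronic energy at B3LYP-D3(BJ)/def2-SVP in the gas phase stands at 7.4 kcal/mol above the minimum at the reactant end of the path; Si1-O2 is 1.77 Å long (bond order 0.65), Si1-N6 is 2.67 Å long (0.07). At 98% of that stretch the path is not yet at its end: the energy there lies 5.9 kcal/mol above the minimum at the product end of the path. The calculation gives a reaction energy of 1.5 kcal/mol in electronic energy between the minima at the two ends of the path at B3LYP-D3(BJ)/def2-SVP in the gas phase.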